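`[CH3:4][OH:7].c1coc(C[CH:8]=[O:1])c1>>[CH2:4]=[O:7].c1coc(C[CH2:8][OH:1])c1`

`[CH3:4][OH:7].FC[CH:8]=[O:1]>>[CH2:4]=[O:7].FC[CH2:8][OH:1]`

One class holds both reactions shown: taken from left to right as drawn, either one is an uncatalysed transfer of two hydrogens from an alcohol to a carbonyl group.

Same in both: methanol stands on the left-hand side, formaldehyde on the right-hand side, and the same six named atoms carry the bonds that change. In methanol, C4 holds H4 and O7 holds H7. Its partner on the left-hand side is an aldehyde, with C8 double-bonded to O1. On the right-hand side that partner is a primary alcohol, and C8 is its carbinol carbon.

Bond changes, once for both members: H4-C8 forms and H7-O1 forms. H4-C4 breaks and O7-H7 breaks. C4-O7 rises to a double bond, and C8-O1 drops to a single bond.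

The one changed group hangs on the methylene carbon bonded to C8. In the 2-furyl member it is a furan ring, attached through a ring carbon next to the ring oxygen; in the fluoro member it is a single fluorine atom. Methanol and formaldehyde carry no changed group. On the left-hand side the group sits next to C8, on an atom whose bonds stay as drawn. On the right-hand side it sits on that same methylene carbon, next to C8, which now bears the former H4 and the O1-H7 unit.

The same structures, those optimised at B3LYP-D3(BJ)/def2-SVP, are used at both levels; both reaction energies are defined alike: the difference between the separate, relaxed molecules of the two sides, with the left-hand side subtracted; the reaction energies compared are electronic ones, for the gas phase; lower means further towards the negative; at 1.0 kcal/mol or less apart, two reaction energies are too close to call.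

The reaction energies at B3LYP/def2-SVP are 2.9 kcal/mol (the 2-furyl member) and 0.5 kcal/mol (the fluoro member); the difference comes to 2.4 kcal/mol, and the lower value belongs to the fluoro member.

The 2-furyl member's reaction energy at B3LYP-D3(BJ)/def2-SVP amounts to 2.2 kcal/mol, the fluoro member's to 0.1 kcal/mol; the difference comes to 2.1 kcal/mol, and the lower value belongs to the fluoro member.

Subtracting the 2-furyl member's reaction energy from the fluoro member's gives the energy of a formal exchange: the fluoro member's reaction forwards, the 2-furyl member's backwards.

As the level changes, the 2-furyl member's reaction energy shifts by -0.7 kcal/mol, the fluoro member's by -0.4 kcal/mol; the difference reads -2.4 kcal/mol at B3LYP/def2-SVP and -2.1 kcal/mol at B3LYP-D3(BJ)/def2-SVP and so changes by 0.3 kcal/mol.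

The count for this class covers 249 pairs built from 225 reactions: signs aside, the median is 0.6 kcal/mol for a reaction energy's shift and 0.2 kcal/mol for a difference's change, and 0.4 kcal/mol bounds the change in eight pairs out of ten; 162 pairs can be ranked at B3LYP/def2-SVP, and at B3LYP-D3(BJ)/def2-SVP the ranking is unchanged in 152, reversed in none and lost, as too close, in 10; that count includes this pair.

In the case of one more pair from this class, the difference at B3LYP-D3(BJ)/def2-SVP can be put equal to the one at B3LYP/def2-SVP, a rule that is off by 0.4 kcal/mol or less eight times out of ten; the lower member stays the lower in 152 of 162 pairs that can be ranked; the 0.2 kcal/mol of a difference compares with 0.6 kcal/mol for a reaction energy on its own: at least double; whether either level is right in itself, these counts do not say.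

The rule, applied to this pair, misses by 0.3 kcal/mol, within the 0.4 kcal/mol allowed; the ranking is the same both times: the fluoro member lies lower at B3LYP/def2-SVP and at B3LYP-D3(BJ)/def2-SVP.

How often such an estimate holds was counted on some computed cases of the class; for further cases it may hold less often.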